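In `C[C:4](=[O:8])[N:2](c1ccccc1)[SiH3:6]>>C/[C:4]([O:8][SiH3:6])=[N:2]\c1ccccc1`, Si6-O8 has to form and Si6-N2 has to break. Silicon starts on N2, which also carries the phenyl ring and C4, and it ends on O8. The drawing also demands a change in the frame between those two atoms. N2-C4 rises to a double bond, and C4-O8 drops to a single bond. The methyl group stays on C4 and the phenyl ring stays on N2 at both ends. N2 and O8 are both joined to C4, so the silicon passes between two atoms that flank one carbon.

The step drawn here, read from left to right, is a 1,3-shift of a silyl group from nitrogen to oxygen.

Three things are open from these structures alone. How high does the saddle point between the two ends stand? How far does that height move when the same geometries are taken to other levels? And where does the path come out against its start?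

A height means something only once its terms are named. Here, the level is ωB97M-V/def2-TZVP//B3LYP-D3(BJ)/def2-SVP in the gas phase and the energies are given in electronic energy, unless something else is named; a barrier is counted from the reactant at its lowest located minimum. The calculation assigns the step a barrier of 10.7 kcal/mol in electronic energy above the reactant at its lowest located minimum at ωB97M-V/def2-TZVP//B3LYP-D3(BJ)/def2-SVP in the gas phase.

That figure is one quote of the saddle point among several. The next comparison keeps the structures and varies the method that scores them. On the geometries optimised at B3LYP-D3(BJ)/def2-SVP, the saddle point's and those of the minima on both sides, the barrier in electronic energy above the reactant at its lowest located minimum in the gas phase comes to 12.4 kcal/mol at B3LYP-D3(BJ)/def2-SVP, 11.1 kcal/mol at M06-2X/6-31G(d), 10.7 kcal/mol at PBE0-D3(BJ)/def2-SVP, 14.2 kcal/mol at ωB97X-D/6-311+G(d,p) and 10.7 kcal/mol at ωB97M-V/def2-TZVP.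

The level that produced the geometries serves as a common reference for three of the others. Set against B3LYP-D3(BJ)/def2-SVP, M06-2X/6-31G(d)//B3LYP-D3(BJ)/def2-SVP lowers the barrier, counted from the reactant at its lowest located minimum, by 1.3 kcal/mol, both in electronic energy in the gas phase. In the same comparison, set against B3LYP-D3(BJ)/def2-SVP, PBE0-D3(BJ)/def2-SVP//B3LYP-D3(BJ)/def2-SVP lowers the barrier, counted from the reactant at its lowest located minimum, by 1.7 kcal/mol, both in electronic energy in the gas phase. Third in this comparison, set against B3LYP-D3(BJ)/def2-SVP, ωB97X-D/6-311+G(d,p)//B3LYP-D3(BJ)/def2-SVP raises the barrier, counted from the reactant at its lowest located minimum, by 1.8 kcal/mol, both in electronic energy in the gas phase.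

That leaves the other end of the path, where silicon is bonded to O8. The path shows a reaction energy of 3.0 kcal/mol in electronic energy between the minima at the two ends of the path at B3LYP-D3(BJ)/def2-SVP in the gas phase. The step ends with a reaction energy of 1.5 kcal/mol in electronic energy between the minima at the two ends of the path at ωB97M-V/def2-TZVP//B3LYP-D3(BJ)/def2-SVP in the gas phase.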